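The bonds to be made and broken, named by their atom labels, stand in `C1CC([C:5](/[CH:4]=[CH:1]\[CH:8]=[CH2:9])=[O:7])C1>>C1CC([C:5]2=[CH:4][CH:1]=[CH:8][CH2:9][O:7]2)C1`. The step drawn here, read from left to right, is a 6 pi electrocyclic ring closure. The reactant `[CH2:9]=[CH:8]/[CH:1]=[CH:4]\[C:5](=[O:7])C1CCC1` is an open-chain conjugated dienone: a ketone whose carbonyl carbon C5 carries the doubly bonded oxygen O7, a cyclobutyl group on one side and the dienyl chain C4, C1, C8, C9 on the other. Along this chain, C1-C4 and C9-C8 are drawn as double bonds, and C4-C5 and C8-C1 as single bonds. The C1-C4 double bond is drawn cis, with C5 on C4 and C8 on C1 on the same side of it. The sequence O7, C5, C4, C1, C8, C9 holds six atoms, and its two ends are O7 and the methylene end C9. C9 bears two hydrogens; C8, C1 and C4 bear one each; O7 bears none. The cyclobutyl group on C5 is a four-membered carbon ring, and none of its bonds stands among those that change. One bond forms: C9-O7, the new bond between the methylene end and the carbonyl oxygen. No bond breaks entirely, and the other five bonds change order. C5-O7 drops to a single bond, C1-C4 drops to a single bond, and C9-C8 drops to a single bond. C8-C1 rises to a double bond, and C4-C5 rises to a double bond. The product `[CH:1]1=[CH:8][CH2:9][O:7][C:5](C2CCC2)=[CH:4]1` is a six-membered ring of five carbons and one oxygen, closed by C9-O7: O7 is now an enol ether oxygen between C5 and C9, C9 is a saturated methylene carbon, and C5 is a ring carbon bearing the cyclobutyl group. Gas phase, electronic energies, barriers from the reactant at its lowest located minimum; the geometries come from B3LYP-D3(BJ)/def2-SVP. -1.1 kcal/mol: by so much this step's barrier moves from M06-2X/def2-TZVP, 23.1 kcal/mol, to ωB97M-V/def2-TZVP, 22.0 kcal/mol. Of its class 171 steps are computed alike: for them that move has a median of -0.4 kcal/mol, and eight of ten lie between -1.0 kcal/mol and +0.2 kcal/mol: this step lies under the lower end of that span. The class's median move, -0.4 kcal/mol, is small: what counts on a next step of this class computed alike is the allowance: the barrier at M06-2X/def2-TZVP with the median added came within 0.6 kcal/mol of the barrier at ωB97M-V/def2-TZVP in eight of ten or more of these steps. Tried on this step: 22.7 kcal/mol expected, 22.0 kcal/mol found at ωB97M-V/def2-TZVP: off by 0.7 kcal/mol, outside the allowance.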